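`N#C[C:8]([CH:6]=[CH2:9])=[CH2:1].C[C:2](c1ccco1)=[S:4]>>C[C@@:2]1(c2ccco2)[CH2:9][CH:6]=[C:8](C#N)[CH2:1][S:4]1`

`N#C[C:8]([CH:6]=[CH2:9])=[CH2:1].C[C:2](C1CC1)=[S:4]>>C[C@:2]1(C2CC2)[CH2:9][CH:6]=[C:8](C#N)[CH2:1][S:4]1`

The two reactions drawn here belong to one class: read from left to right, each is a hetero-Diels-Alder reaction of a diene with a thiocarbonyl compound.

Same in both: the diene, a butadiene with a cyano group on C8, its chain running C1, C8, C6, C9, with C1 and C9 as the two methylene ends. Same too: the thiocarbonyl carbon C2, double-bonded to S4 and carrying a methyl group. Bonds, for both reactions: C9-C2 forms and C1-S4 forms, so the two ends of the diene close onto the two atoms of the thiocarbonyl unit. Nothing is drawn as breaking; the rest is a reshuffling of double bonds. C9-C6 drops to a single bond, C8-C1 drops to a single bond, C6-C8 rises to a double bond, and C2-S4 drops to a single bond. The one change is the other substituent on C2. The 2-furyl member has a furan ring there, joined through the ring carbon next to the ring oxygen; the cyclopropyl member has a cyclopropyl ring. Either group sits directly on C2, an atom that takes a new bond. Each product is a six-membered ring holding sulfur: S4, C1, C8, C6, C9, C2 in sequence, with the cyano group on C8 and C2 quaternary.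

Electronic energy and the level B3LYP-D3(BJ)/def2-SVP apply to every barrier here; a barrier means, for both members, the height above the separated molecules; each structure is the one optimised in the gas phase, with the solvent model added by a single-point calculation; at 1.0 kcal/mol or less a gap counts as too close to call. The members are compared by their exo transition states, and the endo ones are left out.

In the gas phase one finds a barrier of 5.2 kcal/mol for the 2-furyl member and of 8.1 kcal/mol for the cyclopropyl member; between the two lies a gap of 2.9 kcal/mol, the 2-furyl member being the lower.

The 2-furyl member's barrier stands at 5.9 kcal/mol and the cyclopropyl member's at 8.6 kcal/mol in a conductor-like polarizable continuum model of acetonitrile, a gap of 2.7 kcal/mol with the 2-furyl member as the lower.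

Going from the gas phase to the conductor-like model of acetonitrile, the barrier of the 2-furyl member moves by +0.7 kcal/mol, that of the cyclopropyl member by +0.5 kcal/mol; the gap between the two, counted as the cyclopropyl member's barrier less the 2-furyl member's, changes from +2.9 kcal/mol to +2.7 kcal/mol, by 0.2 kcal/mol.

Across 80 counted pairs of 107 reactions in this class, the same change of medium moves a barrier by 0.8 kcal/mol in the median and a pair's gap by 0.4 kcal/mol, sizes without sign; eight of ten gaps move by 0.7 kcal/mol or less; of the 57 pairs whose gap is called in the gas phase, the order in the conductor-like model of acetonitrile is the same in 55, the reverse in none and too close to call in 2; this pair is among those counted.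

Turning to a further pair of the class, carry the gap over from the gas phase to the conductor-like model of acetonitrile unchanged and allow 0.7 kcal/mol, which covers eight cases of ten; a single barrier is another matter: its median move, 0.8 kcal/mol, is at least twice the gap's, 0.4 kcal/mol; these numbers are on the change of medium alone, not on how true the continuum model is.

Worked on this pair: a move of 0.2 kcal/mol, within the allowance of 0.7 kcal/mol; the pair's order holds: the 2-furyl member has the lower barrier in the gas phase and in the conductor-like model of acetonitrile.

How often such an estimate holds was counted on some computed cases of the class; for further cases it may hold less often.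

B3LYP-D3(BJ)/def2-SVP puts the gas-phase barriers too low: on the same geometries ωB97M-V/def2-TZVP gives 13.4 kcal/mol for the 2-furyl member and 14.8 kcal/mol for the cyclopropyl member.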